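An acetyl group sits on one reacting carbon and a methoxymethyl group on the other, as the reaction drawn with its labels shows: `CC(=O)[C:6]#[N+:3][O-:8].COC[C:2]#[N:9]>>COC[c:2]1[o:8][n:3][c:6](C(C)=O)[n:9]1`. As drawn, from left to right, this step is a 1,3-dipolar cycloaddition of a nitrile oxide to a nitrile.

Which atoms does the nitrile oxide bring? In `CC(=O)[C:6]#[N+:3][O-:8]` the reacting chain runs through C6, N3 and O8. A triple bond joins C6 to N3. N3 carries the formal positive charge, and O8, bonded to N3 alone, carries the formal negative charge. C6 holds the acetyl group through its carbonyl carbon, which places a ketone right beside a reacting atom.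

Which atoms does the nitrile bring? In `COC[C:2]#[N:9]` a triple bond joins C2 to N9, and N9 stands at the end of the molecule. C2 holds a methylene group, and the methoxy oxygen on that methylene stands two bonds away from C2. This oxygen takes part in none of the bond changes as drawn.

Which bonds are new? Two bonds form, each linking an atom of one molecule to an atom of the other. C6-N9 joins the carbon end of the nitrile oxide to the nitrogen of the nitrile. O8-C2 joins the oxygen end of the nitrile oxide to the carbon of the nitrile.

What does the product hold? In `COC[c:2]1[n:9][c:6](C(C)=O)[n:3][o:8]1` a five-membered ring contains C2, O8, N3, C6 and N9. C2 now bears the methoxymethyl group and C6 the acetyl group, and the formal charges on N3 and O8 are gone.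

On geometries from B3LYP-D3(BJ)/def2-SVP throughout: electronic energies in the gas phase, with barriers from the separated molecules. This step's barrier reads 11.9 kcal/mol at B3LYP/def2-SVP and 7.0 kcal/mol at B3LYP-D3(BJ)/def2-SVP, a move by -4.9 kcal/mol. Among the 32 steps of its class computed alike the median move is -5.1 kcal/mol; between -5.7 kcal/mol and -4.3 kcal/mol lie eight of ten: this step lies inside that span. For a next step of this class computed alike: add the class's median to the barrier at B3LYP/def2-SVP and allow for 0.8 kcal/mol: in eight of ten or more of these steps the sum lay that near the barrier at B3LYP-D3(BJ)/def2-SVP. On this step itself 11.9 kcal/mol with the median added gives 6.8 kcal/mol, 0.2 kcal/mol from the 7.0 kcal/mol at B3LYP-D3(BJ)/def2-SVP: within that allowance; with nothing added the two barriers lie 4.9 kcal/mol apart; this step is itself among the 32 steps counted.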